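Let us look at this step together: `COc1cccc([C@:4]2(C(F)(F)F)[CH2:6][C:2](=O)[O:7]2)c1>>COc1cccc([C:4](C(F)(F)F)=[O:7])c1.O=[C:2]=[CH2:6]`. What sits on the reacting atoms? C4 carries the trifluoromethyl group and an aryl ring with a methoxy group, and it is bonded to both C6 and O7. C6 is a methylene between C4 and C2. C2 is the carbonyl carbon of the lactone, and O7 links it back to C4. The ring of the reactant has four atoms. Which bonds must go? Two break, C6-C4 and O7-C2, while C4-O7 rises to a double bond and C6-C2 rises to a double bond. As drawn, from left to right, this step is a [2+2] cycloreversion of a beta-lactone to a ketene and a carbonyl compound.

What might you forecast from the drawing alone? The forecaster reasoned that two ring bonds were being traded for two pi bonds, one of them the weak central pi bond of the ketene. It reasoned that the trifluoromethyl group would make this direction less favorable. The forecaster concluded that the step should be uphill. It reasoned that the barrier must lie above the products and that the forming pi bonds would pay back only part of the cost of breaking two bonds.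

So how high does the climb go? The level is ωB97M-V/def2-TZVP//B3LYP-D3(BJ)/def2-SVP in the gas phase and the energies are given in electronic energy, unless something else is named; a barrier is counted from the reactant at its lowest located minimum. The calculation gives a barrier of 59.7 kcal/mol in electronic energy above the reactant at its lowest located minimum at ωB97M-V/def2-TZVP//B3LYP-D3(BJ)/def2-SVP in the gas phase. The blind forecast of 48.0 kcal/mol for the barrier in electronic energy above the reactant at its lowest located minimum at ωB97M-V/def2-TZVP//B3LYP-D3(BJ)/def2-SVP in the gas phase came out 11.7 kcal/mol too low.

Now keep the same saddle point and change the kind of energy. With zero-point energy you reach a barrier of 57.0 kcal/mol in electronic energy with zero-point energy above the reactant at its lowest located minimum at ωB97M-V/def2-TZVP//B3LYP-D3(BJ)/def2-SVP in the gas phase. For the enthalpy you have a barrier of 57.4 kcal/mol in enthalpy above the reactant at its lowest located minimum at ωB97M-V/def2-TZVP//B3LYP-D3(BJ)/def2-SVP in the gas phase. And the free energy? The harmonic treatment yields a barrier of 56.8 kcal/mol in free energy (harmonic, 1 atm) above the reactant at its lowest located minimum at ωB97M-V/def2-TZVP//B3LYP-D3(BJ)/def2-SVP in the gas phase. Handling the low modes after Grimme yields a barrier of 56.6 kcal/mol in free energy (low modes after Grimme, 1 atm) above the reactant at its lowest located minimum at ωB97M-V/def2-TZVP//B3LYP-D3(BJ)/def2-SVP in the gas phase. The standard state of a free energy for a dissolved species is the reference concentration at which each species is counted. On that molar footing the harmonic treatment yields a barrier of 56.8 kcal/mol in free energy (harmonic, 1 M) above the reactant at its lowest located minimum at ωB97M-V/def2-TZVP//B3LYP-D3(BJ)/def2-SVP in the gas phase. The low-mode treatment yields a barrier of 56.6 kcal/mol in free energy (low modes after Grimme, 1 M) above the reactant at its lowest located minimum at ωB97M-V/def2-TZVP//B3LYP-D3(BJ)/def2-SVP in the gas phase.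

What happens if you keep the geometries and change the method? The barrier in electronic energy above the reactant at its lowest located minimum in the gas phase, always with the saddle point and the minima on both sides as optimised at B3LYP-D3(BJ)/def2-SVP, comes to 52.3 kcal/mol at B3LYP-D3(BJ)/def2-SVP, 52.4 kcal/mol at B3LYP/6-31G(d), 50.0 kcal/mol at B3LYP-D3(BJ)/def2-TZVP, 63.0 kcal/mol at ωB97X-D/def2-SVP and 59.7 kcal/mol at ωB97M-V/def2-TZVP. Take the alternatives one at a time, beginning here: set against B3LYP-D3(BJ)/def2-SVP, B3LYP/6-31G(d)//B3LYP-D3(BJ)/def2-SVP moves the barrier, counted from the reactant at its lowest located minimum, by 0.1 kcal/mol, which counts as about the same, both in electronic energy in the gas phase. For the second alternative, set against B3LYP-D3(BJ)/def2-SVP, B3LYP-D3(BJ)/def2-TZVP//B3LYP-D3(BJ)/def2-SVP lowers the barrier, counted from the reactant at its lowest located minimum, by 2.3 kcal/mol, both in electronic energy in the gas phase. For the third, set against B3LYP-D3(BJ)/def2-SVP, ωB97X-D/def2-SVP//B3LYP-D3(BJ)/def2-SVP raises the barrier, counted from the reactant at its lowest located minimum, by 10.7 kcal/mol, both in electronic energy in the gas phase.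

And the medium? For toluene, going from the gas phase to a conductor-like polarizable continuum model of toluene at B3LYP-D3(BJ)/def2-SVP, in electronic energy, raises the barrier, counted from the reactant at its lowest located minimum, by 1.3 kcal/mol, and going from the gas phase to the SMD (solvation model based on density) continuum model of toluene at B3LYP-D3(BJ)/def2-SVP, in electronic energy, raises the barrier, counted from the reactant at its lowest located minimum, by 1.8 kcal/mol. For acetonitrile, going from the gas phase to a conductor-like polarizable continuum model of acetonitrile at B3LYP-D3(BJ)/def2-SVP, in electronic energy, raises the barrier, counted from the reactant at its lowest located minimum, by 2.3 kcal/mol, and going from the gas phase to the SMD (solvation model based on density) continuum model of acetonitrile at B3LYP-D3(BJ)/def2-SVP, in electronic energy, raises the barrier, counted from the reactant at its lowest located minimum, by 3.3 kcal/mol.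

Where does the step lead? The path ends with a reaction energy in electronic energy between the minima at the two ends of the path at ωB97M-V/def2-TZVP//B3LYP-D3(BJ)/def2-SVP in the gas phase that comes to 27.5 kcal/mol. Its geometry level has a reaction energy in electronic energy between the minima at the two ends of the path at B3LYP-D3(BJ)/def2-SVP in the gas phase that comes to 23.8 kcal/mol. The products, once apart, have a reaction energy in electronic energy between the separate, relaxed molecules of the two sides at ωB97M-V/def2-TZVP//B3LYP-D3(BJ)/def2-SVP in the gas phase that comes to 32.0 kcal/mol. The blind forecast of 22.0 kcal/mol for the reaction energy in electronic energy between the separate, relaxed molecules of the two sides at ωB97M-V/def2-TZVP//B3LYP-D3(BJ)/def2-SVP in the gas phase came out 10.0 kcal/mol too low.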